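In the diene `N#C[C:3]([CH:4]=[CH2:8])=[CH2:6]`, a cyano group sits on C3. C3 also carries the methylene end C6, and its neighbour C4 carries the other methylene end, C8. The thiocarbonyl compound `COC[CH:1]=[S:7]` has a double bond C1-S7, and C1 bears a methoxymethyl group. The step as drawn is `N#C[C:3]([CH:4]=[CH2:8])=[CH2:6].COC[CH:1]=[S:7]>>COC[C@H:1]1[CH2:8][CH:4]=[C:3](C#N)[CH2:6][S:7]1`. As drawn, from left to right, this step is a hetero-Diels-Alder reaction of a diene with a thiocarbonyl compound. Two bonds form, C8-C1 and C6-S7, and the product holds a ring of six atoms: C1, C8, C4, C3, C6 and S7. C4-C3 rises to a double bond, and C8-C4, C3-C6 and C1-S7 each drop to a single bond. The transition state is endo, with the methoxymethyl group as the reference group, and its reacting atoms form a ring of six. How high does this saddle point stand above the two molecules? And what becomes of that number as each term joins the bare electronic energy? Here the level is ωB97M-V/def2-TZVP//B3LYP-D3(BJ)/def2-SVP in the gas phase, energies are told in electronic energy and a barrier is measured from the separated molecules, save where something else is named. The calculation arrives at a barrier that comes to 6.4 kcal/mol above the separated molecules, in electronic energy at ωB97M-V/def2-TZVP//B3LYP-D3(BJ)/def2-SVP in the gas phase. With the zero-point term included, the saddle point stands at a barrier that comes to 7.9 kcal/mol above the separated molecules, in electronic energy with zero-point energy at ωB97M-V/def2-TZVP//B3LYP-D3(BJ)/def2-SVP in the gas phase. The enthalpy of activation is the enthalpy difference between the saddle point and the separated molecules: each enthalpy holds the electronic energy, the zero-point energy, the thermal energy and the pressure-volume term. For this quantity the computed value is a barrier that comes to 7.3 kcal/mol above the separated molecules, in enthalpy at ωB97M-V/def2-TZVP//B3LYP-D3(BJ)/def2-SVP in the gas phase. On the enthalpy step alone, going from electronic energy to enthalpy at B3LYP-D3(BJ)/def2-SVP in the gas phase moves the barrier, counted from the separated molecules, by 0.9 kcal/mol: the two values count as about the same. Free energy comes next, and the harmonic treatment brings a barrier that comes to 20.8 kcal/mol above the separated molecules, in free energy (harmonic, 1 atm) at ωB97M-V/def2-TZVP//B3LYP-D3(BJ)/def2-SVP in the gas phase. The treatment of the low modes is the next choice, with a barrier that comes to 21.5 kcal/mol above the separated molecules, in free energy (low modes after Grimme, 1 atm) at ωB97M-V/def2-TZVP//B3LYP-D3(BJ)/def2-SVP in the gas phase. The standard state is the last choice. The harmonic treatment then has a barrier that comes to 18.9 kcal/mol above the separated molecules, in free energy (harmonic, 1 M) at ωB97M-V/def2-TZVP//B3LYP-D3(BJ)/def2-SVP in the gas phase, and the low-mode treatment has a barrier that comes to 19.6 kcal/mol above the separated molecules, in free energy (low modes after Grimme, 1 M) at ωB97M-V/def2-TZVP//B3LYP-D3(BJ)/def2-SVP in the gas phase. The path ends at the product `COC[C@H]1CC=C(C#N)CS1`. The step has a reaction energy that comes to -38.3 kcal/mol between the minima at the two ends of the path, in electronic energy at B3LYP-D3(BJ)/def2-SVP in the gas phase. It also has a reaction energy that comes to -41.7 kcal/mol between the minima at the two ends of the path, in electronic energy at ωB97M-V/def2-TZVP//B3LYP-D3(BJ)/def2-SVP in the gas phase.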